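Which groups sit on the reacting atoms? In `O[C:2](O)=[O:4].C[C:7](N)=[CH2:8]>>C[C@:7]1(N)[O:4][C:2](O)(O)[CH2:8]1`, two hydroxyl groups stand on C2, which also carries the doubly bonded O4; a methyl group and an amino group stand on C7, and C8 is a methylene end. The bonds that change in this step: a carbon-carbon bond forms, a carbon-oxygen bond forms, a carbon-carbon double bond becomes a single bond and a carbon-oxygen double bond becomes a single bond; the members of its class, steps that start from two molecules, drawn from a public data set and recomputed here, share this pattern. The class takes in which changing bonds share an atom and leaves out all else in a structure; in size the members go up to 10 non-hydrogen atoms.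

What are the two molecules? The species `[O:4]=[C:2](O)O` is carbonic acid, with its carbonyl group between C2 and O4. The species `[CH2:8]=[C:7](C)N` is an enamine: its carbon-carbon double bond joins C7 and C8, and its nitrogen stands directly on C7.

Which atoms pair up? The methylene carbon C8 meets the carbonyl carbon C2, and C8-C2 is a new bond. The carbonyl oxygen O4 meets C7, and C7-O4 is a new bond. C7-C8 drops to a single bond, and C2-O4 drops to a single bond. At the saddle point the reacting atoms form a ring of four atoms.

What is new in the product? The species `C[C@@:7]1(N)[CH2:8][C:2](O)(O)[O:4]1` is an oxetane. Its C2 now bears two hydroxyl groups and two ring bonds, its C7 is a stereocentre with a methyl group, an amino group and two ring bonds, and its C8 is a ring methylene.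

Barriers from the separated molecules, in electronic energy, in the gas phase, on geometries optimised at B3LYP-D3(BJ)/def2-SVP. At B3LYP-D3(BJ)/def2-SVP this step's barrier is 31.3 kcal/mol, at ωB97M-V/def2-TZVP 30.4 kcal/mol: a move by -0.9 kcal/mol. Of its class 193 steps are computed alike: for them that move has a median of +1.0 kcal/mol, and eight of ten lie between -0.5 kcal/mol and +3.1 kcal/mol: this step lies under the lower end of that span. The class's median move, +1.0 kcal/mol, is smaller than the allowance, so it is the allowance that counts; what carries over to a next step computed alike is the barrier at B3LYP-D3(BJ)/def2-SVP plus the class's median, with an allowance of 2.1 kcal/mol, as an estimate of the barrier at ωB97M-V/def2-TZVP: the sum lay that near in eight of ten or more of the steps counted. With nothing added this step's barriers at B3LYP-D3(BJ)/def2-SVP and at ωB97M-V/def2-TZVP lie 0.9 kcal/mol apart; once the median is added the distance is 1.9 kcal/mol (the sum: 32.3 kcal/mol): within the allowance; for this one step adding the median widens the miss; the allowance is the longer of the span's two sides from the median, so a step beyond the end nearer the median can still lie within the allowance. The 193 steps counted include this step.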